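Which groups sit on or next to the reacting atoms? They can be read from the step as drawn, `C/[N:7]=[N+:5](\C)[N-:2]C(=O)C(F)(F)F.C[CH:9]=[CH2:8]>>C[N:7]1[N:5](C)[N:2](C(=O)C(F)(F)F)[CH2:8][C@H:9]1C`.

The step drawn here, read from left to right, is a 1,3-dipolar cycloaddition of an azimine to an alkene.

What does the azimine carry? It is a chain of three nitrogens. N7, at one end, bears a methyl group and is drawn double-bonded to N5, the middle atom. N5 bears a second methyl group and the formal positive charge. N2, at the other end, bears the formal negative charge and a trifluoroacetyl group, joined through its carbonyl carbon.

What does the alkene carry? The alkene is propene: C9 bears a methyl group and one hydrogen, and C8 is the methylene end of the double bond.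

Which bonds change? N7-C9 forms, and N2-C8 forms. N7-N5 drops to a single bond, and C9-C8 drops to a single bond.

What is drawn on the right? The product `C[C@@H:9]1[CH2:8][N:2](C(=O)C(F)(F)F)[N:5](C)[N:7]1C` has a ring of five atoms, running N7, N5, N2, C8, C9, with no formal charge on any of them. C9 is a stereocentre.

Each barrier stands above the separated molecules; every barrier here is an electronic energy at B3LYP-D3(BJ)/def2-SVP; a solvent model enters by single points alone, on the geometries optimised in the gas phase. This step's numbers are for its endo transition state.

In a conductor-like polarizable continuum model of acetonitrile this step's barrier is 11.3 kcal/mol; in the SMD (solvation model based on density) continuum model of acetonitrile it is 10.7 kcal/mol; the shift with the change of model is -0.6 kcal/mol.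

Among the steps counted for the class, 224 in all, the same change of model shifts the barrier by -0.7 kcal/mol in the median, and by -1.2 kcal/mol to -0.3 kcal/mol in eight of ten; this step belongs to those counted and lies within that span.

Should a further step of the class come up, the class's rule gives that step's barrier in the SMD model of acetonitrile as the one in the conductor-like model of acetonitrile less 0.7 kcal/mol; the margin on that is 0.5 kcal/mol (so far does the span reach from its median); that margin is on the change of model alone; at 0.5 kcal/mol the margin is over half of the median's 0.7 kcal/mol: the rule says which way the barrier shifts rather than how far.

This step's barrier by the rule is 11.3 kcal/mol less 0.7 kcal/mol, which is 10.6 kcal/mol; computed in the SMD model of acetonitrile, the barrier is 10.7 kcal/mol, so that 0.1 kcal/mol lies between the two, inside the margin; the barrier in the conductor-like model of acetonitrile, left as it is, lies 0.6 kcal/mol from the value computed in the SMD model of acetonitrile. On the same geometries the more reliable ωB97M-V/def2-TZVP puts this step's gas-phase barrier 8.8 kcal/mol higher than B3LYP-D3(BJ)/def2-SVP does.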